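A: The bonds at stake in `O=[C:4]=[CH:3]/[CH:2]=[CH:1]\[CH:5]=[CH:8]\Oc1ccccc1>>O=[C:4]1[CH:3]=[CH:2][CH:1]=[CH:5][C@H:8]1Oc1ccccc1` are few: C4-C8 forms, and it is the one new bond.

B: And what breaks?

A: No bond breaks. The rest is a reshuffling of order along the chain: C4-C3 drops to a single bond, C2-C1 drops to a single bond, C5-C8 drops to a single bond, C3-C2 rises to a double bond, and C1-C5 rises to a double bond.

B: Walk me along the chain. Where does C4 stand in the reactant?

A: C4 is the central carbon of a ketene, with a double bond to oxygen and a double bond to C3. From C3 the chain runs through C2, C1 and C5 to C8, with double bonds at C2-C1 and C5-C8. C8 carries the phenoxy group through its oxygen.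

B: C4 and C8 are five bonds apart along that chain. Can they meet at all?

A: C3 and C5 stand cis across C2-C1, so the two ends of the chain can meet.

B: What does the closure leave behind?

A: A six-membered carbon ring made of C4, C3, C2, C1, C5 and C8, with a ketone at C4 and double bonds at C3-C2 and C1-C5. C4 goes from two neighbours to three, and C8 from three to four, keeping its hydrogen and its phenoxy oxygen.

B: Does the carbonyl oxygen or the phenyl ring take part?

A: The oxygen stays doubly bonded to C4 on both sides of the arrow, and the phenyl ring stands unchanged as drawn.

B: How high is the barrier to this closure?

A: No structure was relaxed in a solvent: each number there rests on single points at the gas-phase geometries and is set against the gas phase; energies are electronic, at B3LYP-D3(BJ)/def2-SVP, the barrier counted from the minimum at the reactant end of the path; 0.5 kcal/mol or less counts as about the same. The calculation finds a barrier of 8.0 kcal/mol in the gas phase for the ring closure.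

B: Acetonitrile lowers the barrier by 0.5 kcal/mol in the conductor-like model and lowers it by 0.5 kcal/mol in SMD: both count as about the same as in the gas phase.

A: Toluene lowers the barrier by 0.2 kcal/mol in the conductor-like model and lowers it by 0.2 kcal/mol in SMD: both count as about the same as in the gas phase.

B: Acetonitrile and toluene leave the barrier about where the other does, 0.3 kcal/mol apart, both in the conductor-like model.

A: The charges are IAO charges. The labelled atoms as drawn are the six carbons C1, C2, C3, C4, C5 and C8; at them C4-C8 forms, C4-C3, C2-C1 and C5-C8 drop to single bonds, and C3-C2 and C1-C5 rise to double bonds. Signs aside, the labelled atoms bear 0.20 e less charge at the transition state than at the reactant end of the path. In every 100 steps computed alike whose labelled atoms bear over 0.10 e less charge, signs aside, at the transition state, acetonitrile in the conductor-like model lowers the barrier in 31, raises it in 33 and leaves it about the same in 36: this step belongs to the 36 with about the same barrier; in SMD acetonitrile leaves this step's barrier about the same.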